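`C=C[C@@H:4]1[CH-:9][N@+:5]1(C)N(C)N`

We begin with the ring of three atoms, C4, C9 and N5, that the reacting atoms form at the saddle point. Let us draw the step on the board: `C=C[C@@H:4]1[CH-:9][N@+:5]1(C)N(C)N>>C=C/[CH:4]=[CH:9]\[N:5](C)N(C)N`.

Read the left side slowly. C4, C9 and N5 are joined in a three-membered ring as drawn. C4 carries a vinyl group and one hydrogen. C9 carries one hydrogen and the formal negative charge. N5 carries the formal positive charge, a methyl group and a second nitrogen, which in turn bears a methyl group and a terminal amino group. On the right side the ring is gone and so are both formal charges. We now have an open chain in which N5-C4 breaks and C9-C4 rises to a double bond, and N5 stays attached through C9.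

So we have two open questions. How high is the barrier to this ring opening? And how far does that number differ from level to level? The saddle point and the minima on both sides are optimised at B3LYP-D3(BJ)/def2-SVP, and every other level is a single point on those geometries.

Barriers are counted from the minimum at the reactant end of the path; unless something else is named they are given in electronic energy, in the gas phase, at B3LYP-D3(BJ)/def2-SVP. For the level of the optimisation, the calculation gives a barrier of 13.0 kcal/mol in electronic energy above the minimum at the reactant end of the path at B3LYP-D3(BJ)/def2-SVP in the gas phase. The first single point, on the same basis set, yields a barrier of 12.2 kcal/mol in electronic energy above the minimum at the reactant end of the path at B3LYP/def2-SVP//B3LYP-D3(BJ)/def2-SVP in the gas phase. The second single point comes out at a barrier of 19.7 kcal/mol in electronic energy above the minimum at the reactant end of the path at M06-2X/def2-TZVP//B3LYP-D3(BJ)/def2-SVP in the gas phase.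

Now we look at the whole path, from the ring to the open chain. Starting again with the level of the optimisation, we have a reaction energy of -65.3 kcal/mol in electronic energy between the minima at the two ends of the path at B3LYP-D3(BJ)/def2-SVP in the gas phase. The first single point yields a reaction energy of -66.3 kcal/mol in electronic energy between the minima at the two ends of the path at B3LYP/def2-SVP//B3LYP-D3(BJ)/def2-SVP in the gas phase. The second comes out at a reaction energy of -57.7 kcal/mol in electronic energy between the minima at the two ends of the path at M06-2X/def2-TZVP//B3LYP-D3(BJ)/def2-SVP in the gas phase.

Back to the barrier, and we write the shifts beside each other in the same order. In electronic energy in the gas phase, the change from B3LYP-D3(BJ)/def2-SVP to B3LYP/def2-SVP//B3LYP-D3(BJ)/def2-SVP moves the barrier, counted from the minimum at the reactant end of the path, by 0.8 kcal/mol, which counts as about the same. Now the last entry on the board. In electronic energy in the gas phase, the change from B3LYP-D3(BJ)/def2-SVP to M06-2X/def2-TZVP//B3LYP-D3(BJ)/def2-SVP raises the barrier, counted from the minimum at the reactant end of the path, by 6.7 kcal/mol.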